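Let us start with what sits on the reacting atoms. In `COC(=O)[C:7](C#N)=[N+:5]=[N-:8]` the carbon C7 carries a methyl ester group and a cyano group, and it is tied to N5, which is tied to the terminal N8. In `C[C:9]#[CH:4]` the alkyne carbon C9 carries a methyl group, while C4 carries only a hydrogen. The product is `COC(=O)[C@@:7]1(C#N)[N:5]=[N:8][C:9](C)=[CH:4]1`. C7-C4 forms and N8-C9 forms, so a ring closes. In the drawn product C7 has four substituents, N5 and N8 share a double bond, and C9 and C4 share another.

What would we say about the energies without a computer? The forecaster reasoned that the ester and cyano groups make the diazo carbon strongly electrophilic, and that the alkyne would donate into it, though that premise is probably mistaken, as such a diazo compound is usually electrophilic at the terminal nitrogen. It reasoned that propyne should be only a modest donor, and that alkynes should react less readily than alkenes. On balance the forecaster expected a moderate barrier. For the reaction energy, the forecaster argued that trading two pi bonds for two sigma bonds should release energy. It thought that the non-aromatic ring and its fully substituted carbon would limit that release.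

Now we need a convention on the board: unless something else is named, an energy here is an electronic energy at ωB97M-V/def2-TZVP on geometries from B3LYP-D3(BJ)/def2-SVP in the gas phase, and a barrier is counted from the separated molecules. For the saddle point, where the reacting atoms form a ring of five atoms and the ester carbonyl group is s-cis to the reacting C7-N5 double bond, we write down a barrier of 21.9 kcal/mol in electronic energy above the separated molecules at ωB97M-V/def2-TZVP//B3LYP-D3(BJ)/def2-SVP in the gas phase. The blind forecast of 18.0 kcal/mol for the barrier in electronic energy above the separated molecules at ωB97M-V/def2-TZVP//B3LYP-D3(BJ)/def2-SVP in the gas phase was 3.9 kcal/mol too low. On the other side of the hill we have a reaction energy in electronic energy between the separate, relaxed molecules of the two sides at ωB97M-V/def2-TZVP//B3LYP-D3(BJ)/def2-SVP in the gas phase that comes to -42.4 kcal/mol. Regarding that energy balance, the blind forecast of -31.0 kcal/mol for the reaction energy in electronic energy between the separate, relaxed molecules of the two sides at ωB97M-V/def2-TZVP//B3LYP-D3(BJ)/def2-SVP in the gas phase was 11.4 kcal/mol too high.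

From where do we count? The two partners can first settle into a complex, and from that starting point the calculation finds a barrier of 27.3 kcal/mol in electronic energy above the complex of the two partners at ωB97M-V/def2-TZVP//B3LYP-D3(BJ)/def2-SVP in the gas phase. At the level of the geometries themselves, counted from the complex of the two partners the barrier in electronic energy at B3LYP-D3(BJ)/def2-SVP in the gas phase is 7.1 kcal/mol higher than counted from the separated molecules. The depth of the complex is no sharp number here: in a double-zeta basis close partners borrow each other's basis functions, and that lowers both the complex and the transition state by a few kcal/mol against the separated molecules.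

Next we keep the geometries and change only the level. Side by side, on the geometries optimised at B3LYP-D3(BJ)/def2-SVP, the saddle point's and those of the minima on both sides, the barrier in electronic energy above the separated molecules in the gas phase comes to 17.2 kcal/mol at B3LYP-D3(BJ)/def2-SVP, 20.0 kcal/mol at M06-2X/6-31G(d), 22.6 kcal/mol at ωB97X-D/6-311+G(d,p), 24.4 kcal/mol at ωB97X-D/def2-TZVP and 21.9 kcal/mol at ωB97M-V/def2-TZVP. Against the geometry's own level, going from B3LYP-D3(BJ)/def2-SVP to M06-2X/6-31G(d)//B3LYP-D3(BJ)/def2-SVP, in electronic energy in the gas phase, raises the barrier, counted from the separated molecules, by 2.8 kcal/mol. Then, going from B3LYP-D3(BJ)/def2-SVP to ωB97X-D/6-311+G(d,p)//B3LYP-D3(BJ)/def2-SVP, in electronic energy in the gas phase, raises the barrier, counted from the separated molecules, by 5.4 kcal/mol. And for the remaining entry, going from B3LYP-D3(BJ)/def2-SVP to ωB97X-D/def2-TZVP//B3LYP-D3(BJ)/def2-SVP, in electronic energy in the gas phase, raises the barrier, counted from the separated molecules, by 7.2 kcal/mol.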